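The question: what happens to the atoms in `F[C:3][Cl:7].COC[SiH:6](C)C>>COC[Si:6](C)(C)[C@H:3](F)[Cl:7]` on the way from the reactant end to the product end, where does the transition state lie, and how high is the barrier on that way?

Two bonds have to be made, C3-Si6 and C3-H6, and one has to be broken, Si6-H6. The step drawn here, read from left to right, is an insertion of a singlet carbene into the Si-H bond of a hydrosilane. The two partners are the carbene `F[C:3][Cl:7]` and the hydrosilane `COC[SiH:6](C)C`. In the carbene, C3 carries fluorine and Cl7 and nothing else. In the hydrosilane, Si6 carries two methyl groups, a methoxymethyl group and H6. In the drawn product `COC[Si:6](C)(C)[C@H:3](F)[Cl:7]`, C3 holds four different substituents: fluorine, Cl7, the former H6 and Si6, so it is a stereocentre as drawn. Si6 keeps its two methyl groups and its methoxymethyl group, and C3 has taken the place of H6 on it. H6 therefore changes its partner, from Si6 to C3. Each of C3, Si6 and H6 stands in two of the three bonds that have to change, and the oxygen of the methoxymethyl group stands in none of them.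

The structures stop there, and the rest of the answer comes from the path. For the energies that come, the setting, unless another is named: electronic energy, B3LYP-D3(BJ)/def2-SVP, the gas phase, with a barrier measured from the complex of the two partners. The bond orders are of Wiberg's kind, in the IAO basis and the charges are IAO charges.

The distances to look at are those from C3 to Si6 and to H6, beside Si6-H6 itself: 25% of the way along the stretch of the path in which the bonds change, the electronic energy at B3LYP-D3(BJ)/def2-SVP in the gas phase lies 4.0 kcal/mol above the complex of the two partners; C3-Si6 measures 2.73 Å (bond order 0.12), C3-H6 measures 2.05 Å (0.12), Si6-H6 measures 1.50 Å (0.80).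

Where does the transition state lie? The transition state is reached at 62% of the stretch of the path in which the bonds change. What do C3-Si6, C3-H6 and Si6-H6 look like at that point? 62% of the way along the stretch of the path in which the bonds change, the electronic energy at B3LYP-D3(BJ)/def2-SVP in the gas phase lies 7.5 kcal/mol above the complex of the two partners; C3-Si6 measures 2.30 Å (bond order 0.34), C3-H6 measures 1.67 Å (0.36), Si6-H6 measures 1.56 Å (0.57). How do C3-H6 and Si6-H6 compare there? At the transition state, C3-H6 and Si6-H6 are about equally far along. How far have the three bonds come on average by that point? The three forming and breaking bonds have made 38% of their change in bond order at the transition state, on average: by that measure (under 40% early, over 60% late) it is early; where it lies on the way, in per cent of the stretch, is another measure.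

How high does that point stand? The calculation gives a barrier that comes to 7.5 kcal/mol in electronic energy above the complex of the two partners at B3LYP-D3(BJ)/def2-SVP in the gas phase. Computed beside it is a barrier that comes to 8.2 kcal/mol in electronic energy above the complex of the two partners at ωB97M-V/def2-TZVP//B3LYP-D3(BJ)/def2-SVP in the gas phase.

The atoms to look at next are H6, Si6 and C3: 97% of the way along the stretch of the path in which the bonds change, the electronic energy at B3LYP-D3(BJ)/def2-SVP in the gas phase lies 22.9 kcal/mol below the complex of the two partners; C3-Si6 measures 2.02 Å (bond order 0.73), C3-H6 measures 1.13 Å (0.91), Si6-H6 measures 2.10 Å (0.04). The point at 97% of that stretch is not the path's end: its energy stands 47.9 kcal/mol above the minimum at the product end of the path. The step has a reaction energy that comes to -70.8 kcal/mol in electronic energy between the minima at the two ends of the path at B3LYP-D3(BJ)/def2-SVP in the gas phase.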